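In `COC(=O)[C:9](C#N)=[N+:1]=[N-:5]` the diazo carbon C9 carries a cyano group and a methyl ester group, and the diazo unit runs on through N1 to the terminal N5. In `CC(=O)[C:4](C)=[CH2:7]` the alkene carbon C4 carries a methyl group and an acetyl group, and its partner C7 is a bare methylene end. The step as drawn joins these two into `COC(=O)[C@:9]1(C#N)[N:1]=[N:5][C@:4](C)(C(C)=O)[CH2:7]1`: C9-C7 forms, N5-C4 forms, and a ring of five atoms closes through C9, N1, N5, C4 and C7. C9-N1 drops to a single bond, and so does C7-C4. As drawn, from left to right, this step is a 1,3-dipolar cycloaddition of a diazo compound to an alkene.

The forecaster reasoned that the cyano and ester groups on C9 would make the dipole a poor nucleophile. It thought that the ketone and methyl groups on C4 would leave the alkene electron poor too. From two such partners one would expect a weakly matched orbital interaction and a barrier raised by it. The forecaster argued that two new quaternary centres at C4 and C9 would raise the transition state further. The forecaster judged that trading a pi bond and the diazo linkage for two sigma bonds would release energy. It expected the acceptors' stabilisation of the diazo compound and the two quaternary centres to temper that gain to a moderate one.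

For the figures that follow, unless the sentence names something else, read every energy as electronic energy at ωB97M-V/def2-TZVP on geometries from B3LYP-D3(BJ)/def2-SVP in the gas phase and every barrier as measured from the separated molecules. The saddle point stands at a barrier that comes to 18.2 kcal/mol above the separated molecules, in electronic energy at ωB97M-V/def2-TZVP//B3LYP-D3(BJ)/def2-SVP in the gas phase. The blind forecast of 22.0 kcal/mol for the barrier in electronic energy above the separated molecules at ωB97M-V/def2-TZVP//B3LYP-D3(BJ)/def2-SVP in the gas phase lies 3.8 kcal/mol over the calculated value.

The kind of energy comes next. Zero-point energy brings us to a barrier that comes to 19.2 kcal/mol above the separated molecules, in electronic energy with zero-point energy at ωB97M-V/def2-TZVP//B3LYP-D3(BJ)/def2-SVP in the gas phase. Then comes a barrier that comes to 18.6 kcal/mol above the separated molecules, in enthalpy at ωB97M-V/def2-TZVP//B3LYP-D3(BJ)/def2-SVP in the gas phase. Free energy opens with a barrier that comes to 32.8 kcal/mol above the separated molecules, in free energy (harmonic, 1 atm) at ωB97M-V/def2-TZVP//B3LYP-D3(BJ)/def2-SVP in the gas phase.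

The treatment of low modes after Grimme gives each vibration an entropy between that of a harmonic oscillator and that of a free rotor, closer to the rotor the softer the vibration, while zero-point energy and enthalpy stay harmonic. That treatment yields a barrier that comes to 33.5 kcal/mol above the separated molecules, in free energy (low modes after Grimme, 1 atm) at ωB97M-V/def2-TZVP//B3LYP-D3(BJ)/def2-SVP in the gas phase. With the standard state changed as well, the figure is a barrier that comes to 31.6 kcal/mol above the separated molecules, in free energy (low modes after Grimme, 1 M) at ωB97M-V/def2-TZVP//B3LYP-D3(BJ)/def2-SVP in the gas phase.

Now the method itself. On the geometries optimised at B3LYP-D3(BJ)/def2-SVP, the saddle point's and those of the minima on both sides, the barrier in electronic energy above the separated molecules in the gas phase comes to 11.8 kcal/mol at B3LYP-D3(BJ)/def2-SVP, 16.6 kcal/mol at B3LYP-D3(BJ)/def2-TZVP, 15.2 kcal/mol at M06-2X/6-31G(d) and 18.2 kcal/mol at ωB97M-V/def2-TZVP.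

Two solvents complete the survey. At B3LYP-D3(BJ)/def2-SVP, in electronic energy, a conductor-like polarizable continuum model of acetonitrile in place of the gas phase raises the barrier, counted from the separated molecules, by 3.1 kcal/mol. For the other solvent, at B3LYP-D3(BJ)/def2-SVP, in electronic energy, a conductor-like polarizable continuum model of toluene in place of the gas phase raises the barrier, counted from the separated molecules, by 1.7 kcal/mol.

The step leads on to the ring. The path has a reaction energy that comes to -24.2 kcal/mol between the minima at the two ends of the path, in electronic energy at ωB97M-V/def2-TZVP//B3LYP-D3(BJ)/def2-SVP in the gas phase. The step has a reaction energy that comes to -29.2 kcal/mol between the separate, relaxed molecules of the two sides, in electronic energy at ωB97M-V/def2-TZVP//B3LYP-D3(BJ)/def2-SVP in the gas phase. The blind forecast of -24.0 kcal/mol for the reaction energy in electronic energy between the separate, relaxed molecules of the two sides at ωB97M-V/def2-TZVP//B3LYP-D3(BJ)/def2-SVP in the gas phase lies 5.2 kcal/mol over the calculated value.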